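How do the bonds reorganise when this diene rearranges, and how high is the barrier?

The ring in which the bonds change belongs to the transition state, and the way to find it is to begin with the reaction as drawn: `[CH2:6]=[CH:8][CH2:1][CH2:7][CH:4]=[CH2:9]>>[CH2:6]([CH:8]=[CH2:1])[CH2:9][CH:4]=[CH2:7]`. Read the left side along the chain. C6 is a methylene end, double-bonded to C8. C8 is joined to C1, C1 to C7 and C7 to C4, and C4 is double-bonded to C9, the other methylene end. The reactant therefore has two terminal double bonds, C6-C8 and C4-C9, and the single bond C1-C7 links two three-carbon units, C6, C8, C1 on one side and C9, C4, C7 on the other.

Now read the right side. C6 is bonded to both C8 and C9, and the double bonds stand at C8-C1 and C7-C4. The chain now runs C1, C8, C6, C9, C4, C7. Without the labels, the two sides are one and the same diene; the labels alone tell them apart.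

Set the two sides against each other. C6-C9 forms, and C1-C7 breaks. C8-C1 rises to a double bond, and C7-C4 rises to a double bond. C6-C8 drops to a single bond, and C4-C9 drops to a single bond. No hydrogen changes its carbon: C6 and C9 are methylene ends on the left and inner methylene carbons on the right, while C1 and C7 swap roles with them. Walk from C6 to C8, C1, C7, C4 and C9, then back to C6 across the bond that forms, and the circuit closes. At the saddle point, these reacting atoms form a ring of six atoms, and its shape is a chair.

Now for the energy of passing through that ring.

Energies are electronic, at B3LYP-D3(BJ)/def2-SVP; the barrier is counted from the minimum at the reactant end of the path; each number in a solvent rests on single points at the gas-phase geometries and is set against the gas phase; 0.5 kcal/mol or less counts as about the same.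

For this rearrangement the calculation gives a barrier of 32.4 kcal/mol in the gas phase.

Acetonitrile raises the barrier by 0.4 kcal/mol in the conductor-like model and raises it by 0.2 kcal/mol in SMD: both count as about the same as in the gas phase.

Toluene raises the barrier by 0.2 kcal/mol in the conductor-like model and leaves it unchanged to the tenth of a kcal/mol in SMD: both count as about the same as in the gas phase.

Acetonitrile and toluene leave the barrier about where the other does, 0.2 kcal/mol apart, both in the conductor-like model.

Charges are IAO charges.

The labelled atoms are the six carbons of the chain as drawn, C6, C8, C1, C7, C4 and C9, and the bonds that change at them are C6-C9, C1-C7, C8-C1, C7-C4, C6-C8 and C4-C9.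

The labelled atoms bear about as much charge, whatever its sign, at the transition state as at the reactant end of the path.

Take 100 steps computed alike whose labelled atoms bear about as much charge, signs aside, at the transition state: acetonitrile in the conductor-like model lowers the barrier in 54 of them, leaves it about the same in 33 and raises it in 13; this step is among the 33 with about the same barrier; in SMD acetonitrile leaves this step's barrier about the same.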